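`C[N:9]1N=[C:8](N)[C:2]1(C)[C-:1]=[NH2+:3]`

Student: How high is the barrier of this ring expansion, and how does the number move when the level of theory changes?

Tutor: Begin with the ring of three atoms in which the bonds change at the saddle point: C1, C2 and C8. To see what they do, read the reactant `C[N:9]1N=[C:8](N)[C:2]1(C)[C-:1]=[NH2+:3]`. It holds a four-membered ring made of N9, the unlabelled nitrogen next to it, C8 and C2. C2 carries a methyl group and, outside the ring, the carbon C1, which is drawn with a negative formal charge and a double bond to N3, the nitrogen with the positive formal charge. C8 carries an amino group.

Now read the product `C[n:9]1n[c:8](N)[c:1]([NH2:3])[c:2]1C`. Here C1 stands inside a five-membered ring, between C8 and C2. So C8-C1 forms and C8-C2 breaks: C8 moves from C2 to its neighbour C1, and the ring takes C1 in. C1-N3 drops to a single bond, and N3 ends as a plain amino group, free of formal charge.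

What does this shift of C8 cost, and what does each level say about it? An energy needs a convention, and here barriers are counted from the minimum at the reactant end of the path; unless something else is named they are given in electronic energy, in the gas phase, at B3LYP-D3(BJ)/def2-SVP. All geometries were optimised at that level, and the other two levels are single points on them. The step itself then comes with a 19.8 kcal/mol barrier in electronic energy above the minimum at the reactant end of the path at B3LYP-D3(BJ)/def2-SVP in the gas phase. Its companion is a -82.0 kcal/mol reaction energy in electronic energy between the minima at the two ends of the path at B3LYP-D3(BJ)/def2-SVP in the gas phase.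

Take the other two levels one by one. The next one returns a 19.4 kcal/mol barrier in electronic energy above the minimum at the reactant end of the path at M06-2X/def2-TZVP//B3LYP-D3(BJ)/def2-SVP in the gas phase. Set against the starting value, in electronic energy in the gas phase, the change from B3LYP-D3(BJ)/def2-SVP to M06-2X/def2-TZVP//B3LYP-D3(BJ)/def2-SVP moves the barrier, counted from the minimum at the reactant end of the path, by 0.4 kcal/mol, which counts as about the same. For the whole step it yields a -80.0 kcal/mol reaction energy in electronic energy between the minima at the two ends of the path at M06-2X/def2-TZVP//B3LYP-D3(BJ)/def2-SVP in the gas phase.

The third level assigns the step a 20.9 kcal/mol barrier in electronic energy above the minimum at the reactant end of the path at ωB97M-V/def2-TZVP//B3LYP-D3(BJ)/def2-SVP in the gas phase. Beside it stands a -76.7 kcal/mol reaction energy in electronic energy between the minima at the two ends of the path at ωB97M-V/def2-TZVP//B3LYP-D3(BJ)/def2-SVP in the gas phase. As for the shift, in electronic energy in the gas phase, the change from B3LYP-D3(BJ)/def2-SVP to ωB97M-V/def2-TZVP//B3LYP-D3(BJ)/def2-SVP raises the barrier, counted from the minimum at the reactant end of the path, by 1.1 kcal/mol.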